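`C1CC[CH2:4][C:1](C2CC2)([N+:2](=[O:3])[O-:5])C1`

C1 carries a nitro group and a cyclopropyl group, and its ring neighbour C4 is a methylene carbon with H4 as one of its two hydrogens. The reaction as drawn is `C1CC[CH2:4][C:1](C2CC2)([N+:2](=[O:3])[O-:5])C1>>[O:3]=[N:2][OH:5].C1CC[CH:4]=[C:1](C2CC2)C1`.

As drawn, from left to right, this step is a five-centre loss of nitrous acid from a nitroalkane.

What is the reactant? It is `[O:3]=[N+:2]([O-:5])[C:1]1(C2CC2)CCCC[CH2:4]1`, a cyclohexane with both substituents on one ring carbon. C1 bears no hydrogen: its four bonds go to C4, to its other ring neighbour, to the cyclopropyl group and to N2. In the nitro group, N2 bears a formal positive charge, O3 is joined to N2 by a double bond, and O5 is joined to N2 by a single bond and bears a formal negative charge.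

Which bonds change? The C1-N2 bond breaks. The H4-C4 bond breaks as well, and the former H4 is bound to O5 in the new H4-O5 bond.

What is new in the products? One product is `[O:3]=[N:2][OH:5]`, a neutral molecule in which O5 bears the former H4. The other is `[CH:4]1=[C:1](C2CC2)CCCC1`, where C4-C1 rises to a double bond: C1 now bears the cyclopropyl group as its only substituent, and C4 bears one hydrogen.

Harmonic frequencies, geometries and energies all come from B3LYP-D3(BJ)/def2-SVP; an ideal gas, 1 atm, 298.15 K; both barriers are heights above the reactant at its lowest located minimum; throughout this class one molecule passes through the saddle point. The Gibbs free energy of activation is the electronic barrier plus the changes in zero-point energy and thermal enthalpy, plus the entropy term, which is minus the temperature times the change in entropy. The correction of -6.4 kcal/mol carries this step's electronic barrier, 42.6 kcal/mol, to the barrier in free energy, 36.2 kcal/mol. The entropy term alone comes to -1.6 kcal/mol: a single molecule keeps its translation and nearly all its rotation on the way to the saddle point. With 94 of the class's steps counted the median correction is -5.3 kcal/mol; four in five range from -6.4 kcal/mol to -4.5 kcal/mol; the step told here lies at the lower end of that range. Taking 5.3 kcal/mol off the electronic barrier of each of these steps gave the one in free energy to within 1.1 kcal/mol in at least four cases in five: the margin to keep. On this step the rule predicts 37.3 kcal/mol, the calculation finds 36.2 kcal/mol, 1.1 kcal/mol away, inside the margin.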